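What exactly do we mean by "the barrier" of this step, when one saddle point can be quoted as several different numbers?

Let us begin with the drawing: `CS(=O)(=O)[N:5]=[N+:4]=[N-:7].Cc1ccc(C[C:8]#[CH:2])cc1>>Cc1ccc(C[c:8]2[n:5](S(C)(=O)=O)[n:4][n:7][cH:2]2)cc1`. N5 carries the methanesulfonyl group, N4 is the middle atom of the azide chain, and N7 is its free end. On the other partner, C2 is the terminal alkyne carbon and holds a hydrogen. Its neighbour C8 carries the methylene group attached to a methyl-substituted benzene ring. Two new bonds form, N5-C8 and N7-C2. The product holds a five-membered ring of three nitrogens and two carbons.

As drawn, from left to right, this step is a 1,3-dipolar cycloaddition of an azide to an alkyne.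

Before any calculation, what might one say from these structures? The forecaster reasoned that the uncatalysed addition would be demanding. It expected the reshaping of both partners to cost distortion energy before the new sigma bonds paid it back. The forecaster thought that the sulfonyl group would ease the climb compared with an alkyl azide, but that the plain alkyne and the sulfonyl group's place beside the benzyl group would push it back up. The forecaster expected the reaction to release energy because two pi bonds would be traded for two sigma bonds and an aromatic ring would form. It judged that the sulfonyl group on nitrogen would reduce that stabilisation slightly, but that this would leave the outcome unchanged.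

Now to your question, and to a convention we need to fix: energies are given in electronic energy at ωB97M-V/def2-TZVP//B3LYP-D3(BJ)/def2-SVP in the gas phase, unless something else is named, and a barrier is counted from the complex of the two partners. Every number below belongs to the same saddle point, so take them one at a time, starting from the bare electronic energy.

The calculation places the saddle point at a barrier in electronic energy above the complex of the two partners at ωB97M-V/def2-TZVP//B3LYP-D3(BJ)/def2-SVP in the gas phase that comes to 23.1 kcal/mol. On the height of this climb, the blind forecast of 23.5 kcal/mol for the barrier in electronic energy above the complex of the two partners at ωB97M-V/def2-TZVP//B3LYP-D3(BJ)/def2-SVP in the gas phase came out 0.4 kcal/mol too high, which counts as a hit.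

Zero-point energy is the vibrational energy that a molecule retains even at absolute zero. With that term included, the saddle point stands at a barrier in electronic energy with zero-point energy above the complex of the two partners at ωB97M-V/def2-TZVP//B3LYP-D3(BJ)/def2-SVP in the gas phase that comes to 23.3 kcal/mol.

Enthalpy is the next kind of energy, and here we meet a barrier in enthalpy above the complex of the two partners at ωB97M-V/def2-TZVP//B3LYP-D3(BJ)/def2-SVP in the gas phase that comes to 22.2 kcal/mol.

Free energy comes next, and with every vibration treated harmonically we reach a barrier in free energy (harmonic, 1 atm) above the complex of the two partners at ωB97M-V/def2-TZVP//B3LYP-D3(BJ)/def2-SVP in the gas phase that comes to 25.9 kcal/mol. The other standard state gives a barrier in free energy (harmonic, 1 M) above the complex of the two partners at ωB97M-V/def2-TZVP//B3LYP-D3(BJ)/def2-SVP in the gas phase that comes to 25.9 kcal/mol.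

Now turn to the treatment of the low modes, which brings us to a barrier in free energy (low modes after Grimme, 1 atm) above the complex of the two partners at ωB97M-V/def2-TZVP//B3LYP-D3(BJ)/def2-SVP in the gas phase that comes to 24.8 kcal/mol. Its partner at the other standard state is a barrier in free energy (low modes after Grimme, 1 M) above the complex of the two partners at ωB97M-V/def2-TZVP//B3LYP-D3(BJ)/def2-SVP in the gas phase that comes to 24.8 kcal/mol.

So where does the step lead? The path ends at the product, `Cc1ccc(Cc2cnnn2S(C)(=O)=O)cc1`.

The step ends with a -60.0 kcal/mol reaction energy in electronic energy between the minima at the two ends of the path at B3LYP-D3(BJ)/def2-SVP in the gas phase. Its companion figure is a -60.4 kcal/mol reaction energy in electronic energy between the minima at the two ends of the path at ωB97M-V/def2-TZVP//B3LYP-D3(BJ)/def2-SVP in the gas phase.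

The blind forecast of -52.0 kcal/mol for the reaction energy in electronic energy between the minima at the two ends of the path at ωB97M-V/def2-TZVP//B3LYP-D3(BJ)/def2-SVP in the gas phase came out 8.4 kcal/mol too high.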